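`COC(=O)[C:8]1=[C:1](Cl)[C@@H:7]2CC[C@H:4]1[C:9]2=[O:2]`

Let us start with the drawing on the left. C8 carries the methyl ester and C1 carries the chlorine, and these two carbons share the ring double bond. C7 is joined to C1 and C4 is joined to C8; each of them bears one hydrogen, and two methylene groups link them along one edge of the ring. The carbonyl carbon C9, with O2 on it, bridges C7 and C4.

On the board, the whole step is `COC(=O)[C:8]1=[C:1](Cl)[C@@H:7]2CC[C@H:4]1[C:9]2=[O:2]>>COC(=O)[C:8]1=[CH:4]CC[CH:7]=[C:1]1Cl.[C-:9]#[O+:2]`. The step drawn here, read from left to right, is a cheletropic loss of carbon monoxide from a cyclic ketone to a diene.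

Now we count the changes as drawn. C7-C9 and C4-C9 break, so C9 and O2 leave as carbon monoxide. C7-C1 rises to a double bond, C8-C4 rises to a double bond, and C1-C8 drops to a single bond. C9-O2 is drawn double on the left and triple on the right. The ester stays on C8 and the chlorine on C1.

Two questions are open. How high is the barrier, and what is the reaction energy? And what do we get for each at other levels?

We need a convention: barriers are counted from the reactant at its lowest located minimum; unless something else is named they are given in electronic energy, in the gas phase, at B3LYP-D3(BJ)/def2-SVP. The saddle point and the minima on both sides are optimised at B3LYP-D3(BJ)/def2-SVP, and every other level here is a single point on those geometries.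

For this step the calculation finds a barrier in electronic energy above the reactant at its lowest located minimum at B3LYP-D3(BJ)/def2-SVP in the gas phase that comes to 35.3 kcal/mol. Beside it on the board goes a reaction energy of 13.3 kcal/mol in electronic energy between the separate, relaxed molecules of the two sides at B3LYP-D3(BJ)/def2-SVP in the gas phase.

We begin by leaving out the dispersion term. That gives a barrier in electronic energy above the reactant at its lowest located minimum at B3LYP/def2-SVP//B3LYP-D3(BJ)/def2-SVP in the gas phase that comes to 36.0 kcal/mol. Next to it we write a reaction energy of 9.2 kcal/mol in electronic energy between the separate, relaxed molecules of the two sides at B3LYP/def2-SVP//B3LYP-D3(BJ)/def2-SVP in the gas phase. At B3LYP-D3(BJ)/def2-SVP, in electronic energy, the D3(BJ) dispersion term moves the barrier, counted from the reactant at its lowest located minimum, by 0.7 kcal/mol, which counts as about the same.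

Now we exchange the basis set. The calculation has a barrier in electronic energy above the reactant at its lowest located minimum at B3LYP-D3(BJ)/6-31G(d)//B3LYP-D3(BJ)/def2-SVP in the gas phase that comes to 33.9 kcal/mol. With it comes a reaction energy of 13.3 kcal/mol in electronic energy between the separate, relaxed molecules of the two sides at B3LYP-D3(BJ)/6-31G(d)//B3LYP-D3(BJ)/def2-SVP in the gas phase. Set against B3LYP-D3(BJ)/def2-SVP, B3LYP-D3(BJ)/6-31G(d)//B3LYP-D3(BJ)/def2-SVP lowers the barrier, counted from the reactant at its lowest located minimum, by 1.4 kcal/mol, both in electronic energy in the gas phase.

Staying on that basis set, we exchange the density functional. Here we write down a barrier in electronic energy above the reactant at its lowest located minimum at M06-2X/6-31G(d)//B3LYP-D3(BJ)/def2-SVP in the gas phase that comes to 36.4 kcal/mol. Alongside stands a reaction energy of 11.4 kcal/mol in electronic energy between the separate, relaxed molecules of the two sides at M06-2X/6-31G(d)//B3LYP-D3(BJ)/def2-SVP in the gas phase. Set against B3LYP-D3(BJ)/def2-SVP, M06-2X/6-31G(d)//B3LYP-D3(BJ)/def2-SVP raises the barrier, counted from the reactant at its lowest located minimum, by 1.1 kcal/mol, both in electronic energy in the gas phase.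

The remaining level exchanges both. On the board goes a barrier in electronic energy above the reactant at its lowest located minimum at ωB97X-D/def2-TZVP//B3LYP-D3(BJ)/def2-SVP in the gas phase that comes to 40.4 kcal/mol. Under it we put a reaction energy of 11.7 kcal/mol in electronic energy between the separate, relaxed molecules of the two sides at ωB97X-D/def2-TZVP//B3LYP-D3(BJ)/def2-SVP in the gas phase. Set against B3LYP-D3(BJ)/def2-SVP, ωB97X-D/def2-TZVP//B3LYP-D3(BJ)/def2-SVP raises the barrier, counted from the reactant at its lowest located minimum, by 5.1 kcal/mol, both in electronic energy in the gas phase.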